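I start with what stays the same: every bond, on both sides of the step. The last drawing repeats the first. I have a pair of molecules to read. The first is `C1([c:4]2n3c(scc3)[n:6][c:3]2-[c:7]2[cH:5]ccc[c:1]2[O:2]C(F)(F)F)C(=C(NC(=[C:9]1C(=O)OC)C)C)C(OC)=O`, case A. The second is `c1(ncc(cc1)F)NS(c1cc(c(cc1)O[c:17]1ccc[cH:15][c:11]1-[c:10]1[c:13](cn[s:14]1)[CH3:12])C#N)(=O)=O`, case B. In each I find a single bond joining a five-membered ring to a benzene ring, and I take that bond as the axis. The step, each time, is the passage of two joined aromatic rings through a common plane. I take every number from one source. The neural network potential OrbMol v2 supplied the structures and energies.

Now I read the neighbours of each axis. Around C3-C7 of case A, N6 is bare, C4 bears a branched alkyl carbon, C5 bears a hydrogen and C1 bears an ether oxygen. Around C10-C11 of case B, S14 is bare, C13 bears a methyl group, C15 bears a hydrogen and C17 bears an ether oxygen. I see one layout twice. Each five-membered ring offers a bare atom and a substituted carbon. Each benzene ring offers a hydrogen and an ether oxygen. Two things differ at the axis. The bare atom is a ring nitrogen in the first molecule and a ring sulfur in the second. The substituent is a carbon of a six-membered ring in the first and a methyl group in the second.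

I walk each molecule through the plane. Going through the plane brings C4 of case A past C5 and N6 past C1. At the top C13 of case B faces C15 and S14 faces C17.

I take case A first. The angle between the two ring planes of case A is about 85° at the outset, 0° at the top and about 65° at the finish. The dihedral angle C4-C3-C7-C1 of case A is 179° at the top. C3-C7 of case A is 1.48 Å at all three points. The angle N6-C3-C7 of case A moves from 122° through 120° at the top to 120°. I locate the labels next: C9 is a ring carbon of the six-membered ring and carries a methyl ester, and H5 sits on C5. Where C4 of case A passes C5, the nearest approach is C9···H5 at 2.48 Å. On the edge where N6 of case A faces C1, the closest contact at the top is N6···O2 at 2.67 Å. Now I turn to the energies. Energies are gas-phase electronic energy, measured from the starting minimum. I read off a barrier of 9.9 kcal/mol for case A. Each barrier comes from one starting conformer only. I also note a barrier of 8.0 kcal/mol for the way back of case A. Counted from the start, the final form of case A is 1.9 kcal/mol higher.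

Now I turn to case B. The angle between the two ring planes of case B reads 1° at the top, against about 55° at the outset and about 55° at the finish. I locate these labels too: H12 belongs to the methyl group, and H15 sits on C15. Where C13 of case B passes C15, H12···H15 closes to 2.09 Å at the top. I find a saddle point 2.7 kcal/mol above the start for case B. The second minimum of case B sits 1.0 kcal/mol above the first.

I set the pair side by side. The barrier of case A is 7.2 kcal/mol higher than that of case B. I look beyond the axis as well. Case A has a thiazole ring fused to its five-membered ring, a trifluoromethyl group on its ether oxygen, and a pair of methyl esters on its six-membered ring. Case B has an aryl group on its ether oxygen, and that ring bears a nitrile and a sulfonamide leading to a fluoropyridine. The molecules differ in more than the groups next to the axis. I also note where the energies come from. The potential imitates ωB97M-V with def2-TZVPD. I end my count of paths here. A single transition state was located for each molecule, and more may exist.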